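Begin at the reactant end of the path, before any bond has started to change. What do you have in front of you? Two separate molecules, neither with a formal charge, and the step with its reacting atoms labelled runs `O=[C:1]=[CH:5]F.CC(C)(C)C[CH:2]=[O:3]>>CC(C)(C)C[C@H:2]1[C@H:5](F)[C:1](=O)[O:3]1`. The step drawn here, read from left to right, is a [2+2] cycloaddition of a ketene with a carbonyl compound to a beta-lactone.

Read the left side with me. The ketene is fluoroketene. Its central carbon, C1, carries a doubly bonded oxygen that has no label, and C1 is doubly bonded to C5 as well. What stands on C5? The fluorine and one hydrogen, directly on a reacting atom. The partner is an aldehyde. Its carbonyl carbon is C2 and its carbonyl oxygen is O3. C2 carries one hydrogen and a methylene group, and that methylene group carries a tert-butyl group, which stands one carbon away from C2.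

Now, which bonds have to change on the way to the right side? Take the two carbons: C5 ends up bonded to C2, so C5-C2 forms. Take the other pair: C1 ends up bonded to O3, so C1-O3 forms as well. Those are the two new bonds. What becomes of the double bonds between the reacting atoms? C5-C1 drops to a single bond, and C2-O3 drops to a single bond. Does anything break? No: every atom stays joined to the neighbours it had, and the two molecules become one.

What stands on the right, then? One molecule, built on a four-membered ring of three carbons and one oxygen. Follow the atoms round it. Look at C1: on the left it has two double bonds, and on the right it has one double bond to the unlabelled oxygen and single bonds to C5 and O3. Look at C2: on the left it has its double bond to O3, and on the right it has single bonds to O3, C5, its hydrogen and the methylene group. C5 keeps the fluorine and its hydrogen. As drawn, C5 and C2 are neighbours in the product, and each is a stereocentre.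

Counted from the complex of the two partners, the energies are electronic, at B3LYP-D3(BJ)/def2-SVP in the gas phase; how far a bond has come is measured by the share made of its change in Wiberg bond order from end to end of the path. 15.0 kcal/mol up to the saddle point, -36.5 kcal/mol from end to end of the path. The saddle point has C5-C2 at 2.49 Å (bond order 0.21) and C1-O3 at 1.76 Å (bond order 0.45). At the saddle point the two forming bonds have come 31% of their way on the mean; its class, 342 steps computed alike, has a median of 34%, with eight of ten from 29% to 41%: this step lies inside that span. Up to a reaction energy of -30.7 kcal/mol, their median, these steps make up the more downhill half, with saddle points at a median of 32%; the other half at 36%: 4 points apart, the more downhill half the less far along, but step by step the tie is weak (a correlation of +0.33 between reaction energy and progress; under +0.50): in this class the two halves do not part clearly; this step is of the more downhill half. Beside two other classes computed alike, from the most downhill on, each with its median reaction energy and the median of how far the bonds have come at its saddle points: 205 steps of the kind a 1,3-dipolar cycloaddition of a nitrile sulfide to an alkyne: -75.4 kcal/mol, 18%; this step's own class, 342 steps: -30.7 kcal/mol, 34%; 44 steps of the kind a loss of carbon dioxide from a 1,3,4-oxathiazol-2-one to a nitrile sulfide: +8.6 kcal/mol, 62%. In this step's class the bonds have come within 7 points of the class's median in eight of ten or more of the steps: so much to allow for on a next step of the class.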